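The dipole `C=C/[CH:2]=[N+:9](\[CH2-:6])C` carries a vinyl group on C2 and a methyl group on N9, and its other end, C6, is a bare methylene carbon. Formal charges stand on N9, positive, and C6, negative. The alkene `C/[CH:8]=[CH:7]\CC#N` has a methyl group on C8 and a cyanomethyl group on C7. Its partner in the comparison, `C/[CH:8]=[CH:7]\OC(F)(F)F`, has the methyl group on C8 and a trifluoromethoxy group on C7. The reaction as drawn for the cyanomethyl member is `C=C/[CH:2]=[N+:9](/C)[CH2-:6].C/[CH:8]=[CH:7]\CC#N>>C=C[C@H:2]1[N:9](C)[CH2:6][C@@H:7](CC#N)[C@H:8]1C`. Two bonds form, C2-C8 and C6-C7. C2-N9 and C8-C7 each drop to a single bond, and a ring of five atoms closes: C2, N9, C6, C7 and C8. The formal charges are gone from the drawn product.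

The one change sits directly on a reacting atom, as C7 gains a bond. In the cyanomethyl member a methylene carbon joins C7 to the cyano group. In the trifluoromethoxy member an oxygen atom joins C7 to a carbon bearing three fluorines. What does this exchange do to the barrier? Does it touch only the new bond at C7, or also the new bond at its neighbour C8?

Here the level is ωB97M-V/def2-TZVP//B3LYP-D3(BJ)/def2-SVP in the gas phase, energies are told in electronic energy and a barrier is measured from the separated molecules, save where something else is named. In the calculation, from the trifluoromethoxy member to the cyanomethyl member the barrier in electronic energy above the separated molecules at ωB97M-V/def2-TZVP//B3LYP-D3(BJ)/def2-SVP in the gas phase goes down by 2.5 kcal/mol, from 2.8 kcal/mol to 0.3 kcal/mol.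

Now the two transition states. How far has C6-C7, the bond made by the varied carbon, come in each member? Then C2-C8, which links the neighbouring alkene carbon to the vinyl-bearing end of the dipole: how far has it come? And how evenly do the two new bonds develop? Bond orders are Wiberg bond orders in the IAO basis, at B3LYP-D3(BJ)/def2-SVP. The two members are about the same in the mean share of their change in bond order that the two forming bonds have made, the share of its change in bond order that C2-C8 has made, the share of its change in bond order that C6-C7 has made and the synchronicity, all at the transition state. As for the place on the path, the transition state is early in both members.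

The step ends at the ring products `C=C[C@@H:2]1[C@H:8](C)[C@H:7](CC#N)[CH2:6][N:9]1C` and `C=C[C@@H:2]1[C@H:8](C)[C@H:7](OC(F)(F)F)[CH2:6][N:9]1C`. Around each ring, the vinyl group on C2 stands next to the methyl group on C8, and that methyl group next to the varied group on C7. For these products, the reaction energy in electronic energy between the separate, relaxed molecules of the two sides at ωB97M-V/def2-TZVP//B3LYP-D3(BJ)/def2-SVP in the gas phase for the cyanomethyl member, -68.9 kcal/mol, is lower than that for the trifluoromethoxy member, -67.8 kcal/mol.

A final look goes to the level of the optimised geometries, where the barrier in electronic energy above the separated molecules at B3LYP-D3(BJ)/def2-SVP in the gas phase for the cyanomethyl member, -3.2 kcal/mol, is lower than that for the trifluoromethoxy member, -1.0 kcal/mol.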